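`C[c:2]1[n:8][cH:11][cH:3][n:1][n:10]1.O=[N+]([O-])/[CH:7]=[CH:4]/C(F)(F)F`

C2-C4 and C3-C7: keep your eye on those two labels in this reaction: `C[c:2]1[n:8][cH:11][cH:3][n:1][n:10]1.O=[N+]([O-])/[CH:7]=[CH:4]/C(F)(F)F>>C[C@:2]12[N:8]=[CH:11][C@H:3]([N:1]=[N:10]1)[C@@H:7]([N+](=O)[O-])[C@@H:4]2C(F)(F)F`. As drawn, from left to right, this step is a Diels-Alder reaction of an azine with an alkene.

Let us read it as you would at the board. What stands on the left? The azine `C[c:2]1[n:8][cH:11][cH:3][n:1][n:10]1` is a six-membered ring with three nitrogen atoms, N1, N10 and N8, and three carbon atoms, C2, C3 and C11. N1 and N10 are direct neighbours. The alkene `O=[N+]([O-])/[CH:7]=[CH:4]/C(F)(F)F` has two carbons, C4 and C7, joined by the double bond, with one group on each.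

Which atoms meet? Walk round the ring from C2 to C3 and you pass two atoms either way: N10 and N1 on one side, N8 and C11 on the other. The new bond C2-C4 forms, and the new bond C3-C7 forms. Those are the two bonds made. And what is broken? In the drawing, no bond between the labelled atoms goes away entirely; the other seven change their order. N10-N1 rises to a double bond. N8-C11 rises to a double bond. C2-N10 drops to a single bond. C2-N8 drops to a single bond. N1-C3 drops to a single bond. C11-C3 drops to a single bond. C4-C7 drops to a single bond.

What do the reacting atoms carry? C2 bears the methyl group, and its ring neighbours are N10 and N8. C3 bears a hydrogen, and its ring neighbours are N1 and C11. C7 bears the nitro group and one hydrogen. C4 bears the trifluoromethyl group and one hydrogen, and the two groups stand trans across the alkene as drawn. You can see the pairing now: the methyl-bearing C2 meets the trifluoromethyl-bearing C4, and the hydrogen-bearing C3 meets the nitro-bearing C7.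

Where does that leave you? In `C[C@:2]12[N:8]=[CH:11][C@H:3]([N:1]=[N:10]1)[C@@H:7]([N+](=O)[O-])[C@@H:4]2C(F)(F)F`, C2 and C3 are the two bridgeheads, joined by three bridges of two atoms each: N10 and N1, N8 and C11, C4 and C7. C2 has four single bonds there: to the methyl group, to N8, to N10 and to C4. The nitro group stays on C7 and the trifluoromethyl group on C4, on adjacent atoms of one bridge.

At B3LYP-D3(BJ)/def2-SVP in the gas phase: electronic energies, counted from the complex of the two partners; a bond's progress is the share made of its change in Wiberg bond order between the path's two ends. The barrier comes to 25.1 kcal/mol, the reaction energy to -8.0 kcal/mol. The saddle point in numbers: C2-C4 2.19 Å (bond order 0.38) and C3-C7 2.07 Å (bond order 0.42). On the mean the two forming bonds have come 43% of their way at the saddle point; the 210 steps of its class computed alike show a median of 42%, eight of ten between 39% and 44%: this step lies at the upper edge of that span. These steps split at their median reaction energy, -7.0 kcal/mol: the more downhill half has its saddle points at a median of 41%, the other half at 43%: in this class the bonds have come less far at the saddle points of the more downhill steps; this step is of the more downhill half. Its class beside two others computed alike, in the order of their median reaction energies; each gives that median and the median of how far the bonds have come at the saddle points: a 1,3-dipolar cycloaddition of a nitrile sulfide to an alkene, 410 steps: -33.6 kcal/mol, 27%; a [2+2] cycloaddition of a ketene with a carbonyl compound to a beta-lactone, 342 steps: -30.7 kcal/mol, 34%; this step's class, 210 steps: -7.0 kcal/mol, 42%. For steps of this kind the more reliable ωB97M-V/def2-TZVP puts the reaction energy about 6 kcal/mol lower than B3LYP-D3(BJ)/def2-SVP does, which would make it about -14 kcal/mol for this step. At ωB97M-V/def2-TZVP the median reaction energy for this step's class would be about -13 kcal/mol in place of -7.0 kcal/mol. At ωB97M-V/def2-TZVP the median reaction energy for the 1,3-dipolar cycloaddition of a nitrile sulfide to an alkene would be about -44 kcal/mol in place of -33.6 kcal/mol.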